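`[H]/N=[CH:6]/C.[H]/N=[C:4](\N)[N:8](C)C`

Start with the ring of four reacting atoms at the saddle point, C4, H6, C6 and N8, in the reaction as drawn: `[H]/N=[CH:6]/C.[H]/N=[C:4](\N)[N:8](C)C>>[H]/N=[C:6](/C)[N:8](C)C.[H]/N=[CH:4]\N`. A class here gathers steps in which the same bonds change; in this step a carbon-hydrogen bond forms, a carbon-nitrogen bond forms, a carbon-hydrogen bond breaks and a carbon-nitrogen bond breaks; its fellow members are steps that start from two molecules, from a public data set, recomputed here. Membership goes by the changing bonds and by which of them share an atom, not by what else the molecules bear; the largest member has 9 non-hydrogen atoms.

What are the two molecules? The first, `[H]/N=[CH:6]/C`, is an imine: C6 carries a methyl group and H6, and a double bond joins it to a nitrogen that bears one hydrogen. The second, `[H]/N=[C:4](\N)[N:8](C)C`, is a guanidine: C4 has a double bond to a nitrogen that bears one hydrogen, a single bond to an amino group and a single bond to N8, and N8 carries two methyl groups. Both reactants are drawn neutral, with no formal charge on any atom. Which bonds change? C6-H6 breaks, and C4-H6 forms. N8-C4 breaks, and N8-C6 forms. What is new in the products? N8-C6 is the new bond of `[H]/N=[C:6](/C)[N:8](C)C`, an amidine whose C6 now bears the dimethylamino group in place of H6. C4-H6 is the new bond of `[H]/N=[CH:4]\N`, also an amidine, whose C4 now bears the former H6 in place of that group.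

One level throughout, B3LYP-D3(BJ)/def2-SVP, geometries and harmonic frequencies included; 298.15 K, ideal gases at 1 atm each; in this class two molecules meet at the saddle point; each barrier is taken from the separated molecules. To the electronic barrier are added the changes in zero-point energy and thermal enthalpy and the entropy term, which is minus the temperature times the change in entropy. +12.7 kcal/mol: that is the correction of this step, whose barrier is 71.5 kcal/mol in electronic energy and 84.2 kcal/mol in free energy. By itself the entropy term is +14.8 kcal/mol: two molecules that moved freely are one unit at the saddle point, and that motion is now vibration. +11.3 kcal/mol is the median correction over 60 of the class's steps, and +8.1 kcal/mol to +12.3 kcal/mol holds four in five of them; the step told here lies over that range. A margin of 3.2 kcal/mol around the electronic barrier plus 11.3 kcal/mol took in at least four in five of these steps: keep it for a further step. Tried on this step: 71.5 kcal/mol and 11.3 kcal/mol add up to 82.8 kcal/mol; the calculation gives 84.2 kcal/mol: 1.4 kcal/mol off, inside the margin; the margin is the greater distance from the median to an end of the range, so a step past the end nearer the median may still fall inside it.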